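Which bonds does the step `C[C:5]([CH-:2][N+:9](c1ccncc1)=[CH2:3])=[C:8](C)[CH3:1]>>C/[C:5](=[CH:2]/[N:9](c1ccncc1)[CH3:3])[C:8](C)=[CH2:1]` make and break, and what is the molecule on each side?

The bond H1-C3 has to form and the bond H1-C1 has to break. As drawn, from left to right, this step is a [1,6] shift of hydrogen from a methyl group, cis to the dipole on the far carbon of the vinyl group, to the methylene end of a vinyl azomethine ylide, giving an N-methyl-1-aminodiene.

The reactant is one molecule with no net charge that carries two formal charges, plus on N9 and minus on C2. In this ylide C1 is a methyl carbon holding H1, and C3 is a methylene carbon doubly bonded to N9. N9 also carries a pyridine ring, attached through the ring carbon opposite the ring nitrogen. C2 bears one hydrogen and the negative formal charge. C8 carries another methyl group beside C1, and C5 carries one methyl group.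

The product is again one molecule, now free of formal charges. C3 holds the former H1 and has become a methyl carbon on N9, and C1 has become a terminal methylene carbon. N9-C3 drops to a single bond, and N9 is a neutral amine nitrogen. C5-C2 rises to a double bond, C8-C5 drops to a single bond, and C1-C8 rises to a double bond. The four carbons C1, C8, C5 and C2 form the diene of the product, with N9 attached at C2. The C5-C2 double bond is drawn with N9 and C8 on the same side.

Both reaction energies are taken between the reactant and the product, each at its lowest located minimum, the reactant side's energy being taken off the product side's; a single level serves throughout, B3LYP-D3(BJ)/def2-SVP in the gas phase, for geometries and harmonic frequencies too; throughout this class one molecule becomes another; free energies are for ideal gases at 298.15 K, each species at 1 atm; the entropy term of a correction is minus that temperature times the change of entropy, so a loss of entropy gives it a plus sign. This step's reaction energy: -30.9 kcal/mol in electronic energy, -29.4 kcal/mol in free energy; the correction is +1.5 kcal/mol. Class aside, over 17,607 computed steps in which one molecule becomes another, none larger than 26 non-hydrogen atoms, the median correction is +0.1 kcal/mol, four in five from -1.6 kcal/mol to +3.1 kcal/mol; without a class to go by, the rule by the count of molecules gives the estimate: the electronic reaction energy itself, with a margin of 3.0 kcal/mol. Narrowed to this class (127 counted steps) the median correction is +1.4 kcal/mol and four in five fall between +0.3 kcal/mol and +2.5 kcal/mol; this step's own correction lies inside that range. The class's rule gives a further step's reaction energy in free energy as its electronic reaction energy plus 1.4 kcal/mol, and its margin is 1.1 kcal/mol, that range's farthest reach from its median, which covers at least four in five of the counted steps; a margin here is on the correction alone, not on the reaction energy's own accuracy; the class's margin, 1.1 kcal/mol, is more than half of its median correction's 1.4 kcal/mol: the class's rule tells the sign of the correction rather than its size. Here the rule by the count of molecules leaves -30.9 kcal/mol as it stands, and the calculation gives -29.4 kcal/mol: a gap of 1.5 kcal/mol, inside that rule's margin of 3.0 kcal/mol. The class's rule on this step: -30.9 kcal/mol plus 1.4 kcal/mol gives -29.5 kcal/mol, which lies 0.1 kcal/mol from the computed -29.4 kcal/mol, inside the class's margin of 1.1 kcal/mol; here the class's rule comes nearer.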